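`C[C:2](N[CH:5]=[O:1])=[C:4](C)C`

The bonds to be made, and the two double bonds to be given up, lie between the labelled atoms C2, C4, C5 and O1 of `C[C:2](N[CH:5]=[O:1])=[C:4](C)C>>C[C:2]12N[CH:5]1[O:1][C:4]2(C)C`. This step is classed by the bonds that change in it: a carbon-carbon bond forms, a carbon-oxygen bond forms, a carbon-carbon double bond becomes a single bond and a carbon-oxygen double bond becomes a single bond; the other members are steps that start from one molecule, taken from a public data set and computed anew, that share this pattern. The sorting looks at the changing bonds and at which of them share an atom, at nothing beyond in the molecule; the members hold up to 9 non-hydrogen atoms. The reactant is a secondary formamide. Its nitrogen bears a hydrogen, the formyl carbon C5 and the alkene carbon C2. C5 carries a hydrogen and the double bond to O1. C2 carries a methyl group, and its double-bond partner C4 carries two methyl groups, so neither alkene carbon bears a hydrogen. The formyl group and the alkene of this one molecule react with each other: C2-C5 forms, C4-O1 forms, and C2-C4 and C5-O1 each drop to a single bond. At the saddle point the reacting atoms C2, C4, O1 and C5 form a ring of four atoms. The product holds two new rings: a three-membered ring of the nitrogen, C2 and C5 shares the C2-C5 bond with a four-membered ring of C2, C4, O1 and C5. In it C2 bears its methyl group and three ring bonds, C4 two methyl groups, C5 a hydrogen, and O1 two single bonds to carbon. On geometries from B3LYP-D3(BJ)/def2-SVP throughout: electronic energies in the gas phase, with barriers from the minimum at the reactant end of the path. This step's barrier reads 85.7 kcal/mol at M06-2X/def2-TZVP and 83.2 kcal/mol at ωB97M-V/def2-TZVP, a move by -2.5 kcal/mol. Over 118 steps of the class, computed alike, that change has a median of -1.8 kcal/mol; its middle eight tenths run from -2.7 kcal/mol to -0.7 kcal/mol: this step lies inside that span. For a next step of this class computed alike: add the class's median to the barrier at M06-2X/def2-TZVP and allow for 1.1 kcal/mol: in eight of ten or more of these steps the sum lay that near the barrier at ωB97M-V/def2-TZVP. With nothing added this step's barriers at M06-2X/def2-TZVP and at ωB97M-V/def2-TZVP lie 2.5 kcal/mol apart; the sum with the median, 83.9 kcal/mol, is 0.7 kcal/mol off, within the allowance. This step belongs to the 118 steps counted.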